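Question: for the rearrangement `C=[C:7]1O[CH:4]=[C:1](C)[N:6]1N>>C=[C:7]1O[C@H:4]1/[C:1](C)=[N:6]/N`, how does the computed barrier differ among the levels applied to it?

Answer. Read the structures as drawn. In the reactant `C=[C:7]1O[CH:4]=[C:1](C)[N:6]1N`, C7, the ring oxygen, C4, C1 and N6 make up a five-membered ring. C7 carries a methylene group outside the ring and sits between the oxygen and N6. C1 bears a methyl group and is drawn with a double bond to C4, which holds one hydrogen and is bonded to the oxygen. N6 carries an amino group. In the product `C=[C:7]1O[C@H:4]1/[C:1](C)=[N:6]/N`, C7, the oxygen and C4 make up a three-membered ring that keeps the methylene group on C7, and C4 now carries a side chain made of C1, its methyl group, N6 and the amino group.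

The changes can be named bond by bond. N6-C7 breaks, which opens the five-membered ring. C7-C4 forms, which closes the three-membered one. C1-C4 drops to a single bond. N6-C1 rises to a double bond. At the saddle point the reacting atoms C7, C4, C1 and N6 form a ring of four atoms.

The saddle point and the minima on both sides of it were optimised at B3LYP-D3(BJ)/def2-SVP, and every other level enters as a single point on these geometries. Two things are open. How much of the barrier is owed to the dispersion term? What does a different level do to it?

A convention comes before any energy: energies are given in electronic energy at B3LYP-D3(BJ)/def2-SVP in the gas phase, unless something else is named, and a barrier is counted from the minimum at the reactant end of the path.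

On the dispersion term, at B3LYP-D3(BJ)/def2-SVP, in electronic energy, the D3(BJ) dispersion term moves the barrier, counted from the minimum at the reactant end of the path, by 0.7 kcal/mol, which counts as about the same. For the next level in line, set against B3LYP-D3(BJ)/def2-SVP, M06-2X/def2-TZVP//B3LYP-D3(BJ)/def2-SVP raises the barrier, counted from the minimum at the reactant end of the path, by 1.6 kcal/mol, both in electronic energy in the gas phase.

How high is the barrier at each level? In the calculation, with the saddle point and the minima on both sides kept as optimised at B3LYP-D3(BJ)/def2-SVP, the barrier in electronic energy above the minimum at the reactant end of the path in the gas phase comes to 76.7 kcal/mol at B3LYP-D3(BJ)/def2-SVP, 76.0 kcal/mol at B3LYP/def2-SVP, 78.3 kcal/mol at M06-2X/def2-TZVP and 77.7 kcal/mol at ωB97M-V/def2-TZVP.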